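One molecule, `C/[N+:7]([CH2-:3])=[CH:9]/[C:2](C)=O`, has a nitrogen N7 that carries a methyl group and joins the methylene end C3 to the methine carbon C9. C9 in turn carries an acetyl group, whose carbonyl carbon is C2. The other molecule, `OC[C:5]#[CH:6]`, has a hydroxymethyl group on C5, while C6 is the terminal alkyne carbon and bears its hydrogen. The step as a whole is `C/[N+:7]([CH2-:3])=[CH:9]/[C:2](C)=O.OC[C:5]#[CH:6]>>C[N:7]1[CH2:3][C:5](CO)=[CH:6][C@H:9]1[C:2](C)=O`. Two bonds form, C9-C6 and C3-C5. The drawn product is a five-membered ring with one nitrogen atom and one carbon-carbon double bond.

As drawn, from left to right, this step is a 1,3-dipolar cycloaddition of an azomethine ylide to an alkyne.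

The forecaster reasoned that the acetyl group would stabilise the negative charge building at C9. The forecaster judged that a stabilised but still nucleophilic ylide meeting an unactivated alkyne should face a barrier of the usual size for that pairing. The forecaster expected a strong release of energy, since a zwitterionic dipole and an alkyne would become a neutral ring with two new sigma bonds.

For what follows, the level is ωB97M-V/def2-TZVP//B3LYP-D3(BJ)/def2-SVP in the gas phase and the energies are given in electronic energy, unless something else is named; a barrier is counted from the separated molecules. The transition state in the calculation has the acetyl carbonyl group s-cis to the reacting N7-C9 double bond. This saddle point has a barrier in electronic energy above the separated molecules at ωB97M-V/def2-TZVP//B3LYP-D3(BJ)/def2-SVP in the gas phase that comes to 4.7 kcal/mol. The blind forecast of 9.0 kcal/mol for the barrier in electronic energy above the separated molecules at ωB97M-V/def2-TZVP//B3LYP-D3(BJ)/def2-SVP in the gas phase came out 4.3 kcal/mol too high.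

That figure is one of several for the same saddle point. With zero-point energy included, the step shows a barrier in electronic energy with zero-point energy above the separated molecules at ωB97M-V/def2-TZVP//B3LYP-D3(BJ)/def2-SVP in the gas phase that comes to 5.7 kcal/mol. Going from electronic energy to electronic energy with zero-point energy at B3LYP-D3(BJ)/def2-SVP in the gas phase moves the barrier, counted from the separated molecules, by 1.0 kcal/mol, which counts as about the same.

The enthalpy of activation is the heat content of the transition state relative to the separated molecules at a given temperature, with vibrational and thermal terms included. For this quantity the calculation reports a barrier in enthalpy above the separated molecules at ωB97M-V/def2-TZVP//B3LYP-D3(BJ)/def2-SVP in the gas phase that comes to 5.3 kcal/mol. Going from electronic energy to enthalpy at B3LYP-D3(BJ)/def2-SVP in the gas phase moves the barrier, counted from the separated molecules, by 0.6 kcal/mol, which counts as about the same.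

Free energy comes next, with a barrier in free energy (harmonic, 1 atm) above the separated molecules at ωB97M-V/def2-TZVP//B3LYP-D3(BJ)/def2-SVP in the gas phase that comes to 17.7 kcal/mol. Going from electronic energy to free energy (harmonic, 1 atm) at B3LYP-D3(BJ)/def2-SVP in the gas phase raises the barrier, counted from the separated molecules, by 13.0 kcal/mol. The low modes, handled after Grimme, bring a barrier in free energy (low modes after Grimme, 1 atm) above the separated molecules at ωB97M-V/def2-TZVP//B3LYP-D3(BJ)/def2-SVP in the gas phase that comes to 18.4 kcal/mol. A change of standard state brings a barrier in free energy (harmonic, 1 M) above the separated molecules at ωB97M-V/def2-TZVP//B3LYP-D3(BJ)/def2-SVP in the gas phase that comes to 15.8 kcal/mol. Both treatments at once yield a barrier in free energy (low modes after Grimme, 1 M) above the separated molecules at ωB97M-V/def2-TZVP//B3LYP-D3(BJ)/def2-SVP in the gas phase that comes to 16.5 kcal/mol. Going from electronic energy to free energy (low modes after Grimme, 1 M) at B3LYP-D3(BJ)/def2-SVP in the gas phase raises the barrier, counted from the separated molecules, by 11.8 kcal/mol.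

The step leads to the ring. The two sides have a reaction energy in electronic energy between the separate, relaxed molecules of the two sides at ωB97M-V/def2-TZVP//B3LYP-D3(BJ)/def2-SVP in the gas phase that comes to -72.7 kcal/mol. The blind forecast of -60.0 kcal/mol for the reaction energy in electronic energy between the separate, relaxed molecules of the two sides at ωB97M-V/def2-TZVP//B3LYP-D3(BJ)/def2-SVP in the gas phase came out 12.7 kcal/mol too high. The path has a reaction energy in electronic energy between the minima at the two ends of the path at ωB97M-V/def2-TZVP//B3LYP-D3(BJ)/def2-SVP in the gas phase that comes to -64.9 kcal/mol. Its minima also show a reaction energy in electronic energy between the minima at the two ends of the path at B3LYP-D3(BJ)/def2-SVP in the gas phase that comes to -60.6 kcal/mol.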